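The reactant of `[H]/N=[C:2](\C[C:1](N)=[O:6])[C:4](=O)O>>[H]/N=[C:2]1\C[C:1]1(N)[O:6][C:4](=O)O` carries an imine and a carboxylic acid group on C2 and a primary amide group at C1. Sorted by what happens to the bonds, this step stands with steps that start from one molecule, from two public data sets, recomputed alike, in which likewise a carbon-carbon bond forms, a carbon-oxygen bond forms, a carbon-carbon bond breaks and a carbon-oxygen double bond becomes a single bond. In the steps of one class the same bonds change and the same ones share an atom; the members have at most 10 non-hydrogen atoms. The reactant `[H]/N=[C:2](\C[C:1](N)=[O:6])[C:4](=O)O` is an open chain of four carbons. C4, the carboxylic acid carbon, is bonded to C2, the imine carbon, and a methylene links C2 to C1, the amide carbon. C1 bears the amino group and the double bond to O6; C4 bears a carbonyl oxygen and a hydroxyl group; the imine nitrogen on C2 bears one hydrogen. In the step, C1-C2 forms across the methylene, C4-C2 breaks, C4-O6 forms, and C1-O6 drops to a single bond. New in the product `[H]/N=[C:2]1\C[C:1]1(N)[O:6][C:4](=O)O` is a three-membered carbon ring of C1, C2 and the methylene. C2 now bears the imine as its one group outside that ring. C1 now bears the amino group and O6. O6 links C1 to C4, which now carries three oxygens and is the carbon of a carbonic acid monoester. Geometries from B3LYP-D3(BJ)/def2-SVP; on them electronic energies in the gas phase, barriers from the minimum at the reactant end of the path. From B3LYP/def2-SVP to B3LYP-D3(BJ)/def2-SVP this step's barrier goes from 92.7 kcal/mol to 92.8 kcal/mol: by +0.1 kcal/mol. Over 119 steps of the class, computed alike, that change has a median of -0.1 kcal/mol; its middle eight tenths run from -1.0 kcal/mol to +0.4 kcal/mol: this step lies inside that span. In the median the class hardly moves, by -0.1 kcal/mol: what matters is the allowance; take the barrier at B3LYP/def2-SVP of a next step computed alike and add the median of its class; the barrier at B3LYP-D3(BJ)/def2-SVP should lie within 0.9 kcal/mol of that: it held in eight of ten or more of these steps. This step itself: 92.7 kcal/mol at B3LYP/def2-SVP against 92.8 kcal/mol at B3LYP-D3(BJ)/def2-SVP, 0.1 kcal/mol apart; with the median added 92.6 kcal/mol, 0.2 kcal/mol apart: within the allowance; for this one step adding the median widens the miss. This step belongs to the 119 steps counted.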